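`Fc1cc(F)cc([CH2:4][OH:7])c1.C[CH:1]=[O:9]`

Start with what sits on the reacting atoms. C4 stands on a benzene ring with two fluorines and carries H4 and a hydroxyl group, O7 with its hydrogen H7. C1 carries a methyl group and a double bond to O9. Here is the step as drawn: `Fc1cc(F)cc([CH2:4][OH:7])c1.C[CH:1]=[O:9]>>Fc1cc(F)cc([CH:4]=[O:7])c1.C[CH2:1][OH:9]`.

The step drawn here, read from left to right, is an uncatalysed transfer of two hydrogens from an alcohol to a carbonyl group.

Two bonds form and two break: H4-C4 and O7-H7 break, while H4-C1 and H7-O9 form. C4-O7 rises to a double bond, and C1-O9 drops to a single bond.

What would you guess from the structures alone? The forecaster pictured both hydrogens moving in one coupled event through a closed ring. It reasoned that the moving hydrogen would have to bridge two carbons with partial positive character. The forecaster expected a demanding transition state. It reasoned that no metal or acid would be there to ease the charge separation. And where should the energy of the products lie? The forecaster reasoned that conjugation with the ring would stabilise the new carbonyl on C4, and that the fluorines would erode part of that benefit. It expected the transfer to run downhill.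

Now, how high is the saddle point? Here the level is ωB97M-V/def2-TZVP//B3LYP-D3(BJ)/def2-SVP in the gas phase, energies are told in electronic energy and a barrier is measured from the separated molecules, save where something else is named. The calculation arrives at a 27.9 kcal/mol barrier at ωB97M-V/def2-TZVP//B3LYP-D3(BJ)/def2-SVP in the gas phase, in electronic energy, above the separated molecules.

The blind forecast of 36.0 kcal/mol for the barrier in electronic energy above the separated molecules at ωB97M-V/def2-TZVP//B3LYP-D3(BJ)/def2-SVP in the gas phase lies 8.1 kcal/mol over the calculated value.

What happens as you move away from the bare electronic energy? First on the ladder stands a 25.4 kcal/mol barrier at ωB97M-V/def2-TZVP//B3LYP-D3(BJ)/def2-SVP in the gas phase, in electronic energy with zero-point energy, above the separated molecules. The enthalpy of activation is the enthalpy of the saddle point minus that of the starting molecules, which puts thermal energy and a pressure-volume term on top of the electronic and zero-point energy. On that rung you find a 24.5 kcal/mol barrier at ωB97M-V/def2-TZVP//B3LYP-D3(BJ)/def2-SVP in the gas phase, in enthalpy, above the separated molecules. Next comes a 37.2 kcal/mol barrier at ωB97M-V/def2-TZVP//B3LYP-D3(BJ)/def2-SVP in the gas phase, in free energy (harmonic, 1 atm), above the separated molecules. A different handling of the low modes brings a 38.2 kcal/mol barrier at ωB97M-V/def2-TZVP//B3LYP-D3(BJ)/def2-SVP in the gas phase, in free energy (low modes after Grimme, 1 atm), above the separated molecules. Then you switch the standard state and reach a 36.3 kcal/mol barrier at ωB97M-V/def2-TZVP//B3LYP-D3(BJ)/def2-SVP in the gas phase, in free energy (low modes after Grimme, 1 M), above the separated molecules.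

Up to here, every barrier starts from the separated molecules. Now take the other starting point: the same saddle point shows a 35.2 kcal/mol barrier at ωB97M-V/def2-TZVP//B3LYP-D3(BJ)/def2-SVP in the gas phase, in electronic energy, above the complex of the two partners. In free energy, the count from that zero reads as a 32.8 kcal/mol barrier at ωB97M-V/def2-TZVP//B3LYP-D3(BJ)/def2-SVP in the gas phase, in free energy (low modes after Grimme, 1 atm), above the complex of the two partners.

How far apart are the two zeros? Counted from the complex of the two partners the barrier in electronic energy at B3LYP-D3(BJ)/def2-SVP in the gas phase is 11.1 kcal/mol higher than counted from the separated molecules. The depth of the complex is no sharp number here: in a double-zeta basis close partners borrow each other's basis functions, and that lowers both the complex and the transition state by a few kcal/mol against the separated molecules.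

Where does the step lead? The path has a 0.0 kcal/mol reaction energy at ωB97M-V/def2-TZVP//B3LYP-D3(BJ)/def2-SVP in the gas phase, in electronic energy, between the minima at the two ends of the path. The separated molecules show a -0.6 kcal/mol reaction energy at ωB97M-V/def2-TZVP//B3LYP-D3(BJ)/def2-SVP in the gas phase, in electronic energy, between the separate, relaxed molecules of the two sides. The calculation also has a -2.5 kcal/mol reaction energy at B3LYP-D3(BJ)/def2-SVP in the gas phase, in electronic energy, between the minima at the two ends of the path. The blind forecast of -4.0 kcal/mol for the reaction energy in electronic energy between the separate, relaxed molecules of the two sides at ωB97M-V/def2-TZVP//B3LYP-D3(BJ)/def2-SVP in the gas phase lies 3.4 kcal/mol under the calculated value.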